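Question: for the exchange `C[CH:2]=O.[H]/N=[CH:6]/[O:3]O>>C[C:2](=O)[O:3]O.N=[CH2:6]`, which bonds change, how far has each come at the saddle point, and how high is the barrier?

Read the groups off the drawn structures. In the reactant `C[CH:2]=O`, C2 bears a methyl group, a doubly bonded oxygen and the hydrogen H2. In the reactant `[H]/N=[CH:6]/[O:3]O`, C6 is doubly bonded to a nitrogen that carries one hydrogen, has one hydrogen of its own, and is singly bonded to O3, which in turn bears a hydroxyl group. The products are `C[C:2](=O)[O:3]O` and `[CH2:6]=N`. Between reactants and products C2-H2 breaks and C6-O3 breaks. In exchange, H2-C6 forms and C2-O3 forms. The reacting atoms C2, H2, C6 and O3 make up a ring of four atoms at the transition state.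

From the structures, the forecaster expected a costly exchange of four centres. It reasoned that both carbons would have to change their geometry at once and that the bridging hydrogen would sit in a bent arrangement. The forecaster argued that the lone pair on the imine nitrogen could push electron density toward C6 as C6-O3 stretches, so that loosening this bond should be cheap. The forecaster thought that the carbonyl oxygen and the methyl group would steady positive charge on C2 and help it accept O3. Because C6-O3 would be the bond with the greatest help from a neighbouring lone pair, the forecaster expected it to be further along at the saddle point than C2-O3, with the breaking bond stretched and the forming one longer still. The forecaster judged that the products should be the happier side, which it thought would pull the barrier below the worst cases of this kind.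

The saddle point and the energies are the RGD1 data set's: electronic energies at B3LYP-D3/TZVP in the gas phase, each side as the set optimised it, each molecule on its own. The set assigned the saddle point to this reaction with a trained classifier and reports no path followed from it at a DFT level. Bond orders (Wiberg, IAO basis) and IAO charges are ours, at B3LYP-D3(BJ)/def2-SVP on the set's geometries.

The optimised saddle point has 1.35 Å for H2-C6 and 1.82 Å for C2-O3 and 1.33 Å for C2-H2 and 1.83 Å for C6-O3 at the transition state. For the forming carbon-oxygen contact, the forecast of 2.05 Å for C2-O3 came out 0.23 Å too long. The forecast of 1.95 Å for C6-O3 came out 0.12 Å too long, which counts as a hit. How far has each bond come? On the hydrogen side, C2-H2 has made 50% of its change in bond order, and H2-C6 has made 46% of its change in bond order. As to the two bonds at O3, the forecast that C6-O3 would be further along than C2-O3 at the transition state holds: C6-O3 is further along than C2-O3 at the transition state; by the shares of their change, 62% for C6-O3 and 42% for C2-O3. Over the whole ring, on average the four forming and breaking bonds stand at 50% of their change in bond order, and the saddle point is central.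

Now the energies. The calculation finds a 61.2 kcal/mol barrier above the separate reactants. On the height of that climb, the blind forecast of 40.0 kcal/mol for the barrier came out 21.2 kcal/mol too low. Setting the two sides against each other yields a reaction energy of -9.1 kcal/mol. The way back has a reverse barrier of 70.3 kcal/mol above the separate products.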